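Groups on the reacting atoms in `C[C:3](=[O:2])[C@H:4](c1cccnc1)[SiH3:5]`: C4 bears the silyl group on Si5, one hydrogen and a pyridine ring, attached through the ring carbon meta to the nitrogen. C4 is also bonded to the carbonyl carbon C3 of a ketone, and C3 carries a methyl group and the oxygen O2. Silicon has three hydrogens besides its bond to C4. With four different groups on it, C4 is a stereocentre as drawn. The right-hand side of the arrow is `C/[C:3]([O:2][SiH3:5])=[CH:4]\c1cccnc1`. As drawn, from left to right, this step is a 1,3-shift of a silyl group from carbon to oxygen. At silicon, Si5-C4 breaks and Si5-O2 forms. In the carbon-oxygen part, C3-O2 drops to a single bond and C4-C3 rises to a double bond. New in the product is a silyl enol ether: O2 now bears silicon, C3 bears that oxygen and the methyl group, and C4 is an alkene carbon with its hydrogen and the pyridine ring. Across the new double bond, the methyl group and the pyridine ring are drawn cis.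

Gas phase, electronic energies, barriers from the reactant at its lowest located minimum; the geometries come from B3LYP-D3(BJ)/def2-SVP. The barrier of this step: 26.8 kcal/mol at B3LYP-D3(BJ)/def2-SVP; 24.0 kcal/mol at ωB97M-V/def2-TZVP; the move, -2.8 kcal/mol. The class's own record, 169 steps computed alike: a median move of -3.5 kcal/mol, eight of ten from -4.1 kcal/mol to -2.6 kcal/mol: this step lies inside that span. Take the barrier at B3LYP-D3(BJ)/def2-SVP of a next step computed alike and add the median of its class; the barrier at ωB97M-V/def2-TZVP should lie within 0.9 kcal/mol of that: the sum lay that near in eight of ten or more of the steps counted. This step's own barriers, 26.8 kcal/mol at B3LYP-D3(BJ)/def2-SVP and 24.0 kcal/mol at ωB97M-V/def2-TZVP, differ by 2.8 kcal/mol; the sum with the median, 23.3 kcal/mol, is 0.7 kcal/mol off, within the allowance. The 169 steps counted do not include this step.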